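Which bonds change in this step, and what sits at the reacting atoms?

Start with the groups in the drawing, `C[C:2](=[O:7])/[CH:1]=[C:8](/C=O)[CH3:9]>>C/[C:2]([OH:7])=[CH:1]/[C:8](C=O)=[CH2:9]`: C2 bears a methyl group and the carbonyl oxygen O7, C1 bears one hydrogen, and C8 bears an aldehyde group and the methyl carbon C9.

The step drawn here, read from left to right, is a [1,5] sigmatropic shift of hydrogen from a methyl group, cis to the carbonyl group, to the oxygen of an enone or enal, giving a dienol.

The reactant is an unsaturated ketone with C1 and C8 doubly bonded, and the hydrogen that moves is H9, one of the three on C9. H9 passes from C9 to O7: the H9-C9 bond breaks and the H9-O7 bond forms. C2-O7 drops to a single bond and C1-C2 rises to a double bond. C8-C1 drops to a single bond and C9-C8 rises to a double bond. The product is a dienol: O7 is a hydroxyl oxygen on C2, and C9 is a methylene end on C8.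

As its zero a barrier has the reactant at its lowest located minimum; the level is B3LYP-D3(BJ)/def2-SVP throughout, and the kind of energy is electronic; nothing was optimised in a solvent model: the gas-phase geometries are kept, and the energy in such a model is computed on them as they are.

For this step a barrier of 29.7 kcal/mol in the gas phase stands beside one of 31.4 kcal/mol in a conductor-like polarizable continuum model of acetonitrile: the change of medium shifts the barrier by +1.7 kcal/mol.

Across the 169 steps counted in this class, the barrier shifts by a median of +1.1 kcal/mol, in eight of ten steps by +0.7 kcal/mol to +1.5 kcal/mol; this step is one of the counted; it lies above that span.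

With a further step of the class in view, the class's rule gives that step's barrier in the conductor-like model of acetonitrile as the one in the gas phase plus 1.1 kcal/mol, in most cases within 0.4 kcal/mol, the farthest that the span runs from its median; that margin is on the change of medium alone.

This step's barrier by the rule is 29.7 kcal/mol plus 1.1 kcal/mol, which is 30.8 kcal/mol, and the calculation in the conductor-like model of acetonitrile has 31.4 kcal/mol; the gap, 0.6 kcal/mol, lies outside the margin; with nothing added the gap would be 1.7 kcal/mol.

How often such an estimate holds was counted on some computed cases of the class; for further cases it may hold less often.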